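The forecaster could see the two drawn structures, the list of bonds that change, and the method that was to be applied. It could see no energy, no optimised geometry and no frequency.

What do the structures show? The reactant is `C=C(O)[CH:7](C)C[CH:1]1C[O:8]1`. C7 carries H7, a methyl group, the carbon that bears the hydroxyl group and the terminal double bond, and a methylene group that leads to C1. C1 is one of the two carbons of a three-membered ring whose third member is O8. The product is `C=C(O)[C:7]1(C)C[CH:1]1C[OH:8]`. Here C7 and C1 are joined directly, so with the methylene group between them they make a new three-membered ring, now of carbon alone. O8 remains on its other carbon and has become a hydroxyl oxygen that carries H7.

Which bonds does that take? C1-C7 forms and O8-H7 forms. C7-H7 breaks and C1-O8 breaks. The reacting atoms C7, H7, O8 and C1 close a ring of four atoms at the transition state.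

How high would such a step lie? The forecaster reasoned that a hydrogen transfer through four centres is orbitally awkward and asks for much distortion, so the barrier should be large. It thought that H7 is allylic to the double bond, so that the loosening of its bond to C7 would be eased by delocalisation. It also argued that opening one small ring would pay for part of what the other small ring costs. Even with these reliefs the forecaster expected the barrier to stay high.

What would the transition state look like? The forecaster reasoned that O8 must swing away from C1 to reach H7, so the ring bond from carbon to oxygen should already be much stretched there. It pictured the hydrogen about midway in its transit from C7 to O8. The forecaster judged that breaking and forming would both be substantially advanced, so it guessed a central transition state.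

Now the calculation, beginning with the geometry of the oxygen ring. In the optimised reactant there is a C1-O8 distance of 1.42 Å at the reactant end of the path, and the saddle point has a C1-O8 distance of 2.28 Å at the transition state. On this length, the forecast of 2.00 Å for C1-O8 is 0.28 Å shorter than the calculated value.

Where is the hydrogen? It starts from a C7-H7 distance of 1.10 Å at the reactant end of the path. At the saddle point the calculation finds a C7-H7 distance of 1.18 Å at the transition state and an O8-H7 distance of 1.67 Å. The forecast of 1.30 Å for O8-H7 is 0.37 Å shorter than the calculated value. The path ends with an O8-H7 distance of 0.97 Å at the product end of the path.

And the new carbon ring? The closing contact appears as a C1-C7 distance of 1.95 Å at the transition state, against a C1-C7 distance of 1.52 Å at the product end of the path.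

What moves at the top of the path? The saddle point carries a single imaginary frequency of 424i cm-1. Within that mode, of the stretching of the four forming and breaking bonds in the imaginary mode, O8-H7 makes up 57%, while of the stretching of the four forming and breaking bonds in the imaginary mode, C1-O8 makes up 0%.

How far has each bond come? A word on definitions: the bond orders are of Wiberg's kind, in the IAO basis and the charges are IAO charges, at B3LYP-D3(BJ)/def2-SVP. For the ring bond to oxygen, C1-O8 stands at 78% of its change in bond order at the transition state. For the bond that gives up the hydrogen, C7-H7 stands at 28% of its change in bond order. Of the two new bonds, C1-C7 stands at 33% of its change in bond order, and O8-H7 stands at 18% of its change in bond order. As to sequence, along the path C1-O8 changes before C1-C7, and along the path C7-H7 and O8-H7 change together. Over the whole set, on average the four forming and breaking bonds stand at 39% of their change in bond order at the transition state. Regarding the place of the saddle point, the blind forecast that the transition state would be central does not hold: the transition state is early.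

Where does the charge go? O8 passes from a charge of -0.41 e on O8 at the reactant end of the path to a charge of -0.68 e on O8 at the transition state. H7 passes from a charge of 0.14 e on H7 at the reactant end of the path to a charge of 0.23 e on H7 at the transition state.

What remains is the energy. The convention comes once: what follows is electronic energy at M06-2X/def2-TZVP on geometries from B3LYP-D3(BJ)/def2-SVP in the gas phase wherever nothing else is named, with each barrier counted from the minimum at the reactant end of the path. Between the ends of the path the computed change is a reaction energy of -4.5 kcal/mol in electronic energy between the minima at the two ends of the path at M06-2X/def2-TZVP//B3LYP-D3(BJ)/def2-SVP in the gas phase. The climb to the four-membered saddle point comes out as a barrier of 70.9 kcal/mol in electronic energy above the minimum at the reactant end of the path at M06-2X/def2-TZVP//B3LYP-D3(BJ)/def2-SVP in the gas phase. Against this number, the blind forecast of 60.0 kcal/mol for the barrier in electronic energy above the minimum at the reactant end of the path at M06-2X/def2-TZVP//B3LYP-D3(BJ)/def2-SVP in the gas phase lies 10.9 kcal/mol under the calculated value.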